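On seeing the structures, the forecaster thought of the nitrogen with its allyl group, bound to a carbon whose double bond ends in a methylene. The step as drawn is `C[N:1]([CH2:4][CH:2]=[CH2:6])[C:7](c1ccc(C#N)cc1)=[CH2:5]>>C/[N:1]=[C:7](\c1ccc(C#N)cc1)[CH2:5][CH2:6][CH:2]=[CH2:4]`. As drawn, from left to right, this step is a Claisen-type [3,3]-sigmatropic rearrangement of an allyl vinyl or allyl aryl ether, sulfide or amine.

What can be read off the drawing? N1 carries a methyl group, the allyl carbon C4 and C7. C7 carries the aryl ring with its para cyano group, and it is doubly bonded to the methylene carbon C5. C4 is bonded to C2, and C2 is doubly bonded to the terminal carbon C6. Comparing the two sides, C5-C6 forms and N1-C4 breaks. C7-N1 rises to a double bond, C4-C2 rises to a double bond, C5-C7 drops to a single bond and C2-C6 drops to a single bond.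

What grounds did this drawing offer for a barrier, two lengths and a position of the transition state? The forecaster pictured both bond changes in one concerted motion. It reasoned that the nitrogen lone pair would collapse into the new carbon-nitrogen double bond. The forecaster judged that the aryl group would stabilize the reactant and the transition state alike. It thought the methyl group on nitrogen would help the carbon-carbon bond formation. The forecaster reasoned that the lone pair would assist bond breaking. The barrier would be that of a neutral, uncatalysed step, and it should lie below the all-carbon case. At the transition state N1-C4 should be stretched, and C5-C6 should be a bit longer than N1-C4. The forecaster concluded that the geometry would be intermediate between reactant and product, and that the transition state would be central.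

How high is the climb, then? Here the level is B3LYP-D3(BJ)/def2-TZVP//B3LYP-D3(BJ)/def2-SVP in the gas phase, energies are told in free energy (low modes after Grimme, 1 atm) and a barrier is measured from the reactant at its lowest located minimum, save where something else is named. The calculation places the step at a 35.1 kcal/mol barrier above the reactant at its lowest located minimum, in free energy (low modes after Grimme, 1 atm) at B3LYP-D3(BJ)/def2-TZVP//B3LYP-D3(BJ)/def2-SVP in the gas phase. The blind forecast of 27.0 kcal/mol for the barrier in free energy (low modes after Grimme, 1 atm) above the reactant at its lowest located minimum at B3LYP-D3(BJ)/def2-TZVP//B3LYP-D3(BJ)/def2-SVP in the gas phase lies 8.1 kcal/mol under the calculated value. And where does the step end? The path closes with a reaction energy of -6.7 kcal/mol between the reactant and the product, each at its lowest located minimum, in free energy (low modes after Grimme, 1 atm) at B3LYP-D3(BJ)/def2-TZVP//B3LYP-D3(BJ)/def2-SVP in the gas phase.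

Next comes the geometry. The reacting atoms at the saddle point form a ring of six atoms, in a chair. What distance does the new bond have to reach? The path closes at a C5-C6 distance of 1.54 Å at the product end of the path. The optimised saddle point has a C5-C6 distance of 2.12 Å at the transition state. The forecast of 2.15 Å for C5-C6 is 0.03 Å longer than the calculated value and counts as a hit. And the bond that is lost? The path opens with an N1-C4 distance of 1.46 Å at the reactant end of the path. The same saddle point has an N1-C4 distance of 1.93 Å at the transition state. The forecast of 1.98 Å for N1-C4 is 0.05 Å longer than the calculated value and counts as a hit.

How much of each change is done is a separate question, and it needs a measure. By bond order is meant the Wiberg bond order in the IAO basis, by charge the IAO charge, at B3LYP-D3(BJ)/def2-SVP. The computed saddle point holds C5-C6 with a bond order of 0.44 at the transition state and N1-C4 with a bond order of 0.52. Another two bonds of the ring show C7-N1 with a bond order of 1.39 and C4-C2 with a bond order of 1.38. The remaining two show C5-C7 with a bond order of 1.39 and C2-C6 with a bond order of 1.47.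

What do the ends of the new bond carry? The path has C5 with a charge of -0.38 e at the reactant end of the path and then C5 with a charge of -0.29 e at the transition state. For its partner the path has C6 with a charge of -0.29 e at the reactant end of the path and then C6 with a charge of -0.23 e at the transition state. And the ends of the bond that is lost? There the path has N1 with a charge of -0.19 e at the reactant end of the path and then N1 with a charge of -0.25 e at the transition state, with C4 with a charge of -0.14 e at the reactant end of the path and then C4 with a charge of -0.19 e at the transition state at the other end.

Where, finally, does the saddle point stand on the path? C5-C6 stands at 45% of its change in bond order, and N1-C4 stands at 48% of its change in bond order. N1-C4 and C5-C6 are about equally far along at the transition state, and along the path the bonds change in one stage. The two forming and breaking bonds have made 46% of their change in bond order on average at the transition state. The blind forecast that the transition state would be central holds: the transition state is central.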